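Let us put the step on the board and read it: `[cH:1]1[c:10](-c2ccsc2)cc2c(c(=O)cc(o2)-c2ccccc2)[c:5]1[O:6][CH2:9][CH:2]=[CH2:8]>>c12c(oc(-c3ccccc3)cc2=O)C=[C:10]([C@@H:1]([CH2:8][CH:2]=[CH2:9])[C:5]1=[O:6])c1ccsc1`. On the left, O6 carries the allyl chain, with C9 as its methylene end, C2 in the middle and C8 at the terminus. O6 sits on the ring carbon C5. Next to C5 stands C1, which bears a hydrogen, and next to C1 stands C10, which bears the thienyl group. On its other side C5 is joined to the ring-fusion carbon that carries the pyranone carbonyl group. In the product, C1 carries one hydrogen and the allyl chain, attached through C8, and O6 is a ketone oxygen on C5.

So we have one bond to make and one to break: C8-C1 forms and C9-O6 breaks. Within the chain, C8-C2 becomes single and C2-C9 becomes a double bond. O6-C5 rises to a double bond, and C5-C1 and C1-C10 drop to single bonds. As drawn, the step is a Claisen shift of an allyl aryl ether.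

What would we have said from the drawing alone? The forecaster reasoned that the step would be demanding because the benzo ring would be sacrificed. The forecaster judged that the effects of the substituents would roughly cancel and leave a small net lowering of the barrier. The forecaster pictured a dissociative transition state, and it expected the forming C8-C1 bond to be longer than the breaking C9-O6 bond.

Now the calculation. We take our yardsticks from the two outer pictures: C9-O6 measuring 1.44 Å at the path's start, and C8-C1 measuring 1.56 Å at the product end of the path. The saddle point shows 2.16 Å for C8-C1 and 2.02 Å for C9-O6 in the transition state. The guess of 2.32 Å for C8-C1 lay 0.16 Å too long. On the carbon-oxygen bond, the forecast of 2.12 Å for C9-O6 turned out 0.10 Å too long.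

Lengths are one measure, and we want a second one beside them. The Wiberg bond orders come from GFN2-xTB. The saddle point carries C8-C1 with a bond order of 0.35 at the transition state and C9-O6 with a bond order of 0.35. The allyl chain has C2-C9 with a bond order of 1.45 and C8-C2 with a bond order of 1.48. The ring and its oxygen have O6-C5 with a bond order of 1.44, C5-C1 with a bond order of 1.21 and C1-C10 with a bond order of 1.21.

That leaves the energy. The energies and geometries stem from OrbMol v2, a neural network potential. The measure is gas-phase electronic energy, from the minimum at the start of the path, where nothing else is named. This step has a 35.3 kcal/mol barrier. The blind guess of 34.5 kcal/mol for the barrier came out 0.8 kcal/mol too low. On the product side we write down a 4.7 kcal/mol reaction energy between the path's two minima. The path was followed from one starting conformer. The potential mimics ωB97M-V with def2-TZVPD. To match DFT on like steps, the energy of the saddle point was lowered by three tenths of a kcal/mol.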